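The bonds that change can be read directly from the structures: `[H]/[N:2]=[C:9](/[C:7](O)=[CH:3]\C)[NH:6]C>>C[CH:3]([C:7](O)=[C:9]=[NH:2])[NH:6]C`. As drawn, the reactant is an amidine whose central carbon carries an imine nitrogen, a methylamino group and a hydroxy-substituted propenyl group. The product has the methylamino group on the former alkene end and a cumulated carbon-carbon-nitrogen unit. One bond forms, N6-C3, and one bond breaks, N6-C9.

The Wiberg bond orders (IAO basis, at B3LYP-D3(BJ)/def2-SVP) of the bonds that change, each at the reactant end of the path, at the transition state and at the product end: N6-C3 0.02, 0.59, 1.01; N6-C9 1.20, 0.86, 0.01; C7-C3 1.73, 1.18, 0.97; C9-C7 1.00, 1.33, 1.71; C9-N2 1.69, 1.61, 2.06.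

The methylamino nitrogen N6 is an end of both the forming and the breaking bond, and of the bonds that form or break, N6-C3, which forms, has come furthest at the transition state, 58% of its change in bond order, and N6-C9, which breaks, least, 29%.

The IAO charges on the labelled atoms, at B3LYP-D3(BJ)/def2-SVP, in e, again at the reactant end of the path, the transition state and the product end: C3 -0.22, 0.02, 0.02; C7 0.19, 0.01, 0.08; C9 0.23, 0.15, 0.10; N6 -0.31, -0.20, -0.40; N2 -0.53, -0.59, -0.37.

N6 bears a methyl group and a hydrogen on both sides of the drawing; in the calculation N6 is more positive at the transition state than at either end of the path: by 0.11 e than at the reactant end, by 0.20 e than at the product end. C7 is the carbon that carries the hydroxy group and stands between C3 and C9, and on the way to the transition state C7 has become more negative by 0.18 e: the largest such shift among the labelled atoms. C3 is the alkene carbon with the methyl group and a hydrogen, the atom at which the methylamino group arrives, and the largest shift toward positive charge among the labelled atoms on the way to the transition state is C3's: 0.24 e.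

Reactant end of the path, transition state, product end: in that order, the sum of the Wiberg orders of the changing bonds that end at one atom: N6 (N6-C3 and N6-C9): 1.22, 1.45, 1.02, the transition state's the highest of the three; C7 (C7-C3 and C9-C7): 2.73, 2.51, 2.68, the transition state's the lowest of the three; C3 (N6-C3 and C7-C3): 1.75, 1.77, 1.98, the transition state's neither the lowest nor the highest of the three by as much as 0.10.

Where a labelled nitrogen or oxygen atom with two or more changing bonds is more positive at the transition state than at either end of the path, the sum of these bonds' orders is highest at the transition state, by 0.10 or more against both ends, in 97 of every 100 such atoms in the steps computed for this set as this one was, neither highest nor lowest by that much in 2, and lowest in 1; N6 belongs to the 97 with the highest sum at the transition state.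

For the passage of the methylamino group from the amidine carbon to the alkene carbon through a ring of four atoms, the computed path has a barrier of 75.1 kcal/mol in electronic energy above the minimum at the reactant end of the path at ωB97M-V/def2-TZVP//B3LYP-D3(BJ)/def2-SVP in the gas phase.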